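`CC(C)(NN)[C:9](C)=[O:7].[H][H]`

A methyl group and a neighbouring carbon that bears two methyl groups and a hydrazino group sit on the carbonyl carbon C9 in `CC(C)(NN)[C:9](C)=[O:7].[H][H]>>CC(C)(NN)[CH:9](C)[OH:7]`. Steps of two public data sets, computed anew, with the same pattern of forming, breaking and order-changing bonds between the same elements make up its class.

What are the two molecules? One is the ketone `C[C:9](=[O:7])C(C)(C)NN`: as drawn, C9 has three neighbours, namely the methyl carbon, the substituted carbon and the doubly bonded oxygen O7, and it carries no hydrogen. The other is the hydrogen molecule `[H][H]`, whose atoms Ha and Hb are bonded to each other alone.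

How close does the hydrazino group stand to the reacting atoms? Its inner nitrogen is bonded to the carbon next to C9 and lies two bonds from C9; its outer nitrogen lies three bonds from C9. The bonds of both nitrogens stay as drawn through the step, and the three methyl groups stay as drawn too.

Which bonds change? Ha-Hb breaks. C9-Hb forms at the carbon end of the carbonyl group, O7-Ha forms at its oxygen end, and C9-O7 drops to a single bond.

What shape do the reacting atoms take at the saddle point? There C9, O7, Ha and Hb form a ring of four atoms.

What does the product hold that the reactants lack? The product `C[CH:9]([OH:7])C(C)(C)NN` is a secondary alcohol: C9 now bears a hydrogen and a hydroxyl group, beside its methyl group and the substituted carbon.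

Geometries from B3LYP-D3(BJ)/def2-SVP; on them electronic energies in the gas phase, barriers from the separated molecules. This step's barrier reads 68.8 kcal/mol at B3LYP/def2-SVP and 66.0 kcal/mol at B3LYP-D3(BJ)/def2-SVP, a move by -2.8 kcal/mol. Of its class 44 steps are computed alike: for them that move has a median of -2.2 kcal/mol, and eight of ten lie between -2.7 kcal/mol and -1.7 kcal/mol: this step lies under the lower end of that span. In eight of ten or more of these steps the class's median, added to the barrier at B3LYP/def2-SVP, gave the barrier at B3LYP-D3(BJ)/def2-SVP to within 0.5 kcal/mol: on a next step of the class computed alike allow for that much. This step's own sum, 66.6 kcal/mol, misses its barrier at B3LYP-D3(BJ)/def2-SVP by 0.6 kcal/mol: more than the allowance; taken as it is, the barrier at B3LYP/def2-SVP misses that at B3LYP-D3(BJ)/def2-SVP by 2.8 kcal/mol; this step is itself among the 44 steps counted.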